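`c1ccc([C:4]#[N+:5][CH2-:7])cc1.COCC[C:8]#[CH:9]>>COCC[C:8]1=[CH:9][C:4](c2ccccc2)=[N:5][CH2:7]1`

`[CH:4]#[N+:5][CH2-:7].COCC[C:8]#[CH:9]>>COCC[C:8]1=[CH:9][CH:4]=[N:5][CH2:7]1`

Taken from left to right as drawn, each of the two reactions is a 1,3-dipolar cycloaddition of a nitrile ylide to an alkyne.

The single change between the two is the group on C4: a phenyl ring in the phenyl member, a hydrogen in the hydrogen member. Each left-hand side holds two separate molecules. One is the nitrile ylide, a chain of the atoms C4, N5 and C7, with a carbon-nitrogen triple bond, a formal positive charge on N5 and a formal negative charge on the methylene end, C7. The other is the alkyne, which both members share: C8 and C9 are joined by a triple bond, C9 carries a hydrogen, and C8 carries a two-carbon chain ending in a methoxy group.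

Each right-hand side holds one uncharged molecule with a five-membered ring. Its ring atoms run C4, N5, C7, C8, C9 and back to C4. The new bonds are C4-C9 and C7-C8, in both reactions, and no bond breaks. C9-C8 is a double bond on the right, and the carbon-nitrogen triple bond of the ylide is a double bond there too. The formal charges are gone.

On each side the phenyl ring or the hydrogen is bonded directly to C4, an atom whose bonds change: C4 ends the ylide chain on the left and is the ring atom bearing C4-C9 on the right.

Lower means further towards the negative; at 1.0 kcal/mol or less apart, two reaction energies are too close to call; for both members the reaction energy is taken between the separate, relaxed molecules of the two sides, right-hand side less left-hand side; the four numbers rest on the structures optimised in the gas phase; the reaction energies compared are electronic ones, from the single level B3LYP-D3(BJ)/def2-SVP.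

In the gas phase the phenyl member shows a reaction energy of -94.7 kcal/mol, the hydrogen member one of -93.7 kcal/mol: a difference of 1.0 kcal/mol, too close to call.

Taken in a conductor-like polarizable continuum model of acetonitrile, the reaction energy is -93.8 kcal/mol in the phenyl member's case and -92.4 kcal/mol in the hydrogen member's, so that the phenyl member lies 1.4 kcal/mol lower.

The hydrogen member's reaction energy less the phenyl member's equals the energy of an exchange on paper, in which the hydrogen member's reaction runs forwards and the phenyl member's backwards.

The phenyl member's reaction energy shifts by +0.9 kcal/mol between the gas phase and the conductor-like model of acetonitrile; the hydrogen member's shifts by +1.3 kcal/mol; with its sign, the difference is +1.0 kcal/mol before and +1.4 kcal/mol after the change, 0.4 kcal/mol apart.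

For 175 counted pairs from 187 reactions of the class, signs aside, the median is 1.0 kcal/mol for a reaction energy's shift and 0.3 kcal/mol for a difference's change, and 0.6 kcal/mol bounds the change in eight pairs out of ten; for the 99 pairs that can be ranked in the gas phase, the ranking in the conductor-like model of acetonitrile is the same in 87, reversed in none and too close to call in 12; this pair is one of the pairs counted for the class.

If a further pair from the class is to be judged, carry the difference in the gas phase over unchanged; eight times out of ten the difference in the conductor-like model of acetonitrile lies within 0.6 kcal/mol of that; the lower member stays the lower in 87 of 99 pairs that can be ranked; a difference changes by 0.3 kcal/mol in the median, a reaction energy on its own shifts by 1.0 kcal/mol: at least twice as much; what is measured is the change of medium, not the error of the continuum model.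

For this pair the rule is off by 0.4 kcal/mol, a miss within the 0.6 kcal/mol that covers eight pairs in ten; and a ranking is possible in the conductor-like model of acetonitrile (the phenyl member lower) but not in the gas phase.

How often such an estimate holds was counted on some computed cases of the class; for further cases it may hold less often.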